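Note to self, the bonds to make and break in `[O:4]=[CH:6][CH2:2][SiH3:7]>>[O:4]([CH:6]=[CH2:2])[SiH3:7]`: Si7-O4 forms and Si7-C2 breaks. The step drawn here, read from left to right, is a 1,3-shift of a silyl group from carbon to oxygen.

The left-hand molecule is an aldehyde with a silyl group on the carbon next to the carbonyl. Read along the chain: O4 is double-bonded to C6, C6 is joined to C2, and C2 carries Si7. C6 has one hydrogen, the aldehyde hydrogen. C2 is a methylene with two hydrogens, and its other two bonds go to C6 and Si7. Si7 carries three hydrogens and C2. Nothing is charged as drawn, and the chain holds no ring. O4 has no bond to silicon here: it stands two bonds away from C2, with C6 between them, and three bonds away from Si7.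

Si7 has to leave C2 and end up on O4, and its three hydrogens stay on silicon. None of the hydrogens changes its atom: no carbon-hydrogen or silicon-hydrogen bond is on the list of changes. The skeleton also has two changes of bond order, with no connection made or lost: C2-C6 rises to a double bond and C6-O4 drops to a single bond.

New in the right-hand molecule, a silyl enol ether, are the Si7-O4 bond and the C2-C6 double bond; O4 now bears Si7 and C6, and C2 is a terminal methylene.

Counted from the reactant at its lowest located minimum: electronic energies, gas phase, geometries from B3LYP-D3(BJ)/def2-SVP throughout. 33.2 kcal/mol at B3LYP-D3(BJ)/def2-SVP, 31.7 kcal/mol at B3LYP-D3(BJ)/def2-TZVP: this step's barrier moves by -1.5 kcal/mol between the two. Over 118 steps of the class, computed alike, that change has a median of -1.6 kcal/mol; its middle eight tenths run from -2.1 kcal/mol to -1.2 kcal/mol: this step lies inside that span. Add the class's median to a barrier at B3LYP-D3(BJ)/def2-SVP: in eight of ten or more of these steps the sum lay within 0.5 kcal/mol of the barrier at B3LYP-D3(BJ)/def2-TZVP; on a next step of the class allow for as much. For this step the sum is 31.6 kcal/mol and the barrier at B3LYP-D3(BJ)/def2-TZVP 31.7 kcal/mol: 0.1 kcal/mol apart, within the allowance; with nothing added the two barriers lie 1.5 kcal/mol apart; this step is itself among the 118 steps counted.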